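What is certain before any energy enters? Both paths start from the same two molecules, and the same kinds of bond have to change in each. One molecule is `O=C1CC[N+:9](=[CH2:7])[N-:1]1`. Its ring holds five atoms: the carbonyl carbon, two methylene carbons and two nitrogens. N9 carries a positive formal charge and a double bond to the methylene carbon C7 outside the ring. N1, bonded to N9 and to the carbonyl carbon, carries a negative formal charge. The other molecule is the terminal alkyne `Clc1ccc(C[C:6]#[CH:3])cc1`. C3 bears the hydrogen, and C6 bears the methylene group that leads to the chlorophenyl ring.

C7 and N1 each have to bond to one end of the triple bond C3-C6. On either path C7-N9 drops to a single bond and C3-C6 drops to a double bond. The drawing leaves the pairing open, and there are two ways to match the ends. The substituted carbon at nitrogen path is drawn as `O=C1CC[N+:9](=[CH2:7])[N-:1]1.Clc1ccc(C[C:6]#[CH:3])cc1>>O=C1CC[N:9]2[CH2:7][CH:3]=[C:6](Cc3ccc(Cl)cc3)[N:1]12`. There C7-C3 forms and N1-C6 forms, with C6 and its side chain bonded to N1. The substituted carbon at carbon path is drawn as `O=C1CC[N+:9](=[CH2:7])[N-:1]1.Clc1ccc(C[C:6]#[CH:3])cc1>>O=C1CC[N:9]2[CH2:7][C:6](Cc3ccc(Cl)cc3)=[CH:3][N:1]12`. There C7-C6 forms and N1-C3 forms, with C6 and its side chain bonded to C7.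

Two things have to be known for each pairing. How far have the new bonds come at its transition state? How high does that transition state stand?

Any talk of how far a bond has come needs a yardstick: by bond order is meant the Wiberg bond order in the IAO basis, at B3LYP-D3(BJ)/def2-SVP. Take the substituted carbon at nitrogen path. In the calculation, C7-C3 has made 37% of its change in bond order at the transition state of the substituted carbon at nitrogen path, and N1-C6 has made 20% of its change in bond order. How do the two stand as a pair? On average the two forming bonds stand at 28% of their change in bond order.

Now the same questions for the rival pairing. C7-C6 has made 33% of its change in bond order at the transition state of the substituted carbon at carbon path, and N1-C3 has made 26% of its change in bond order. As a pair, on average the two forming bonds stand at 30% of their change in bond order.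

The question of height is still open. The setting, unless another is named: electronic energy, ωB97M-V/def2-TZVP//B3LYP-D3(BJ)/def2-SVP, the gas phase, with a barrier measured from the separated molecules. How high does each path stand above that common zero? Going from the substituted carbon at carbon path to the substituted carbon at nitrogen path lowers the barrier in electronic energy above the separated molecules at ωB97M-V/def2-TZVP//B3LYP-D3(BJ)/def2-SVP in the gas phase by 3.1 kcal/mol, from 9.3 kcal/mol to 6.2 kcal/mol. On those barriers, the substituted carbon at nitrogen path is favoured over the substituted carbon at carbon path, of the paths computed.

With the barriers in hand, what sets the two transition states apart? Begin with the overall progress of the forming bonds. The mean share of their change in bond order that the two forming bonds have made at the transition state of the substituted carbon at carbon path, 30%, and that at the transition state of the substituted carbon at nitrogen path, 28%, are about the same. Where do the saddle points stand along their paths? The transition state is early in both paths. And how evenly do the two new bonds share the change? The synchronicity at the transition state of the substituted carbon at carbon path, 0.87, is larger than that at the transition state of the substituted carbon at nitrogen path, 0.71.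

A sceptic also asks about the far end of each path. The two products differ in where the side chain sits. The reaction energy in electronic energy between the separate, relaxed molecules of the two sides at ωB97M-V/def2-TZVP//B3LYP-D3(BJ)/def2-SVP in the gas phase on the substituted carbon at carbon path, -59.5 kcal/mol, is higher than that on the substituted carbon at nitrogen path, -61.8 kcal/mol.

One check remains: what do the barriers come to with the method that gave the geometries? The barrier in electronic energy above the separated molecules at B3LYP-D3(BJ)/def2-SVP in the gas phase on the substituted carbon at nitrogen path, 0.9 kcal/mol, is lower than that on the substituted carbon at carbon path, 4.9 kcal/mol.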